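The bonds to be made and broken can be read from the labelled reaction `CS[CH:4]=[C:5]=O.CC(C)[CH:8]=[O:9]>>CS[C@@H:4]1[C:5](=O)[O:9][C@H:8]1C(C)C`. Two bonds form, C4-C8 and C5-O9. C4-C5 drops to a single bond, and C8-O9 drops to a single bond, so no bond among the labelled atoms is lost outright. The partners are the ketene `CS[CH:4]=[C:5]=O` and the aldehyde `CC(C)[CH:8]=[O:9]`, and the product as drawn is `CS[C@@H:4]1[C:5](=O)[O:9][C@H:8]1C(C)C`. As drawn, from left to right, this step is a [2+2] cycloaddition of a ketene with a carbonyl compound to a beta-lactone.

In the ketene, C4 and C5 are joined by a double bond, and C5 carries a further double bond to an oxygen atom that bears no label. C5 has no hydrogen atom and no other substituent. C4 carries one hydrogen atom and a methylthio group, attached through its sulfur atom. In the aldehyde, C8 is double-bonded to O9 and also carries one hydrogen atom and an isopropyl group, attached through the branching carbon of that group. O9 is terminal and is bonded to C8 alone.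

The new bonds pair the atoms crosswise. C4, the ketene carbon with the sulfur substituent, is joined to the aldehyde carbon C8, which gives a new carbon-carbon bond. C5, the ketene carbon with the two double bonds, is joined to the aldehyde oxygen O9, which gives a new carbon-oxygen bond. The product contains a four-membered ring of three carbon atoms and one oxygen atom. Around that ring the atoms run C4, C5, O9, C8 and back to C4. The unlabelled oxygen atom remains on C5 as a carbonyl oxygen outside the ring, so C5 and O9 form the ester linkage of the lactone. C4 keeps its hydrogen atom and its methylthio group, and C8 keeps its hydrogen atom and its isopropyl group, so these substituents stand on neighbouring ring carbons. C4 and C8 are both stereocentres in the product as drawn.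

Counted from the complex of the two partners, the energies are electronic, at B3LYP-D3(BJ)/def2-SVP in the gas phase; how far a bond has come is measured by the share made of its change in Wiberg bond order from end to end of the path. The step has a barrier of 21.7 kcal/mol and a reaction energy of -24.9 kcal/mol. The saddle point in numbers: C4-C8 2.50 Å (bond order 0.22) and C5-O9 1.67 Å (bond order 0.54). The 342 steps of its class, computed alike, have a median of 34% for how far the two forming bonds have come at the saddle point, and eight of ten lie between 29% and 41%; here it is 36% on the mean: this step lies inside that span. Up to a reaction energy of -30.7 kcal/mol, their median, these steps make up the more downhill half, with saddle points at a median of 32%; the other half at 36%: 4 points apart, the more downhill half the less far along, but step by step the tie is weak (a correlation of +0.33 between reaction energy and progress; under +0.50): in this class the two halves do not part clearly; this step is of the less downhill half. Three classes computed alike, in the order of their median reaction energies, each with that median and with the median of how far the bonds have come at its saddle points: 222 steps of the kind a diimide reduction of an alkene: -71.4 kcal/mol, 21%; this step's own class, 342 steps: -30.7 kcal/mol, 34%; 34 steps of the kind a [2+2] cycloreversion of a beta-lactam to an alkene and an isocyanate: +13.8 kcal/mol, 66%. Eight of ten or more of the steps of this step's class keep within 7 points of its median; allow for as much on a next step of the class.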